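Start with what the forecaster could see, and what it could not. It could see the two drawn structures, `[H]/[N:8]=[C:7](\[CH:9]=[C:3](N)N)[NH:2]N` and `N[C:3](N)([CH:9]=[C:7]=[NH:8])[NH:2]N`, and it was told which bonds change. It saw no energy, no length and no bond order. You are in the same position for the next few minutes, so read the drawing with me.

What has to happen? N2 carries an amino group and sits on C7. N2-C7 breaks and N2-C3 forms, so the hydrazino group moves from one end of a three-carbon chain to the other, across C9. C3 bears two amino groups at the start and three nitrogen substituents at the end. C3-C9 drops to a single bond, and C7-C9 rises to a double bond. How large is the ring of reacting atoms? Four atoms: N2, C3, C9 and C7.

Now the forecast. The forecaster reasoned that the reactant enjoys conjugation along the chain, and that the product gives it up for a cumulated pair of double bonds next to a saturated carbon. It therefore expected the product to lie above the reactant, and it expected the saddle point to stand on the product side of the path. On the height, the forecaster argued that a group sliding across three carbons through a four-atom ring should have poor orbital overlap. It thought the lone pair on N2 could help only in part. The forecaster held that the two amino groups should make C3 a poor target for attack, and that the conjugation given up at C7 should add to the cost. From all this it expected a high barrier. For the geometry, the forecaster pictured two long partial bonds of roughly equal length, and it guessed that the forming one would be slightly the longer.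

What does the calculation give? Take the geometry before any energy. The saddle point shows 1.61 Å for N2-C3 and 1.84 Å for N2-C7 at the transition state. For reference, the calculation places N2-C7 at 1.42 Å at the reactant end of the path, and it places N2-C3 at 1.49 Å at the product end of the path. How are the bonds described beyond their lengths? A word on terms: the bond orders are of Wiberg's kind, in the IAO basis and the charges are IAO charges, at B3LYP-D3(BJ)/def2-SVP. The calculation gives N2-C3 with a bond order of 0.75 at the transition state and N2-C7 with a bond order of 0.47. As for the course of the path, along the path the bonds change in one stage.

Now the energies, and their convention comes with them: what follows is electronic energy at ωB97M-V/def2-TZVP on geometries from B3LYP-D3(BJ)/def2-SVP in the gas phase wherever nothing else is named, with each barrier counted from the minimum at the reactant end of the path. The climb comes out as a barrier of 51.5 kcal/mol in electronic energy above the minimum at the reactant end of the path at ωB97M-V/def2-TZVP//B3LYP-D3(BJ)/def2-SVP in the gas phase. Between the two ends the calculation gives a reaction energy of 26.8 kcal/mol in electronic energy between the minima at the two ends of the path at ωB97M-V/def2-TZVP//B3LYP-D3(BJ)/def2-SVP in the gas phase.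

That leaves the verdicts, item by item. On the height: the blind forecast of 55.0 kcal/mol for the barrier in electronic energy above the minimum at the reactant end of the path at ωB97M-V/def2-TZVP//B3LYP-D3(BJ)/def2-SVP in the gas phase came out 3.5 kcal/mol too high. On the place of the saddle point: the blind forecast that the transition state would be late holds: the transition state is late. On the new bond: the blind forecast of 2.05 Å for N2-C3 at the transition state came out 0.44 Å too long. On the old bond: the forecast of 1.95 Å for N2-C7 came out 0.11 Å too long, which counts as a hit.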